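Bonds to account for in `c1cc(/C(=N/O)C)[c:9]c(c1Cl)N(C(=O)c1c(noc1C)-c1ccccc1Cl)C[CH:5]=[CH2:6]>>N1(C[CH:5][CH2:6][c:9]2c(ccc(Cl)c21)/C(C)=N/O)C(c1c(noc1C)-c1c(cccc1)Cl)=O`: C6-C9 forms, nothing breaks, and C6-C5 falls to a single bond. The drawing shows a closure of a six-membered ring by an aryl radical onto an allyl group.

Reading the drawing: C9 is the ring carbon with the open valence, flanked by the carbon carrying the oxime group and the carbon carrying the amide nitrogen. The carbon on the other side of that nitrogen-bearing carbon holds the chlorine. The nitrogen carries the allyl group through its methylene, and the alkene of that group is C5 and C6, with C6 as the terminal methylene. The same nitrogen bears the carbonyl attached to the isoxazole ring. In the product C5 carries the open valence.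

Questions for the saddle point: how far apart are C6 and C9 there? How long is C6-C5, set beside the reactant? The reactant has C6-C5 at 1.32 Å at the path's start. The transition state has C6-C9 at 2.32 Å at the transition state and a C6-C5 distance of 1.35 Å in the transition state. The product has C6-C9 measuring 1.51 Å at the path's product end and a C6-C5 distance of 1.49 Å at the path's product end.

Now the energies, in this setting: the scale is gas-phase free energy (Grimme's treatment of low modes, 298 K, 1 atm), from the minimum at the start of the path. The neural network potential OrbMol v2 produced both geometries and energies. How high is the transition state? The calculation returns a 6.2 kcal/mol barrier. And the balance of the whole step? It comes out as a reaction energy of -34.1 kcal/mol from one end of the path to the other. The path was followed from one starting conformer. The potential approximates ωB97M-V/def2-TZVPD.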